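Which groups sit at the reacting atoms? The two sides as drawn are `C[C:3]#[CH:4].Cl[B:1](Cl)[Cl:7]>>C/[C:3](=[CH:4]/[B:1](Cl)Cl)[Cl:7]`. On the left, C3 of the alkyne bears a methyl group and its partner C4 bears a hydrogen, while B1 bears three chlorine atoms, Cl7 among them.

As drawn, from left to right, this step is a haloboration of an alkyne, boron and the halogen adding to one side over four centres.

Which molecules stand on each side? The left side holds two, propyne and boron trichloride. The right side holds one, an alkene with a chlorine atom at one end of its double bond and a dichloroboryl group at the other.

Which bonds differ between the sides? C4-B1 and C3-Cl7 are new bonds, and B1-Cl7 is lost. C4-C3 is a triple bond on the left and a double bond on the right.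

Where do the incoming atoms end up? B1 stands on C4, the carbon with the hydrogen, and Cl7 on C3, the carbon with the methyl group. As drawn, B1 and Cl7 lie on the same side of C4-C3, and the methyl group lies on the opposite side.

The class is one in which two molecules become one; geometries, harmonic frequencies and energies are all computed at B3LYP-D3(BJ)/def2-SVP in the gas phase; a reaction energy here is the product side's energy less the reactant side's, taken between the separate, relaxed molecules of the two sides; 298.15 K, every species an ideal gas at 1 atm.

The correction of this step is +12.8 kcal/mol: its reaction energy is -22.7 kcal/mol in electronic energy and -9.9 kcal/mol in free energy.

+10.3 kcal/mol is the entropy term by itself: two freely moving molecules have become one, which trades translation and rotation for vibration; the rest of the correction, +2.5 kcal/mol, is zero-point energy and thermal enthalpy.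

Whatever the class, over 22,021 computed steps in which two molecules become one, the largest with 28 non-hydrogen atoms, the correction has a median of +18.1 kcal/mol, and four in five lie between +16.1 kcal/mol and +19.7 kcal/mol; for a step whose class is not counted, that gives: electronic reaction energy plus 18.1 kcal/mol, margin 2.0 kcal/mol. That count is mostly of cycloadditions, though, and a whole class of any kind can lie outside its margin, often at about 15 kcal/mol.

Within the class, over 62 counted steps, the correction has its median at +13.7 kcal/mol; +12.6 kcal/mol to +14.6 kcal/mol holds four of five; this step's own correction lies inside that range.

The class's rule gives a further step's reaction energy in free energy as its electronic reaction energy plus 13.7 kcal/mol, give or take 1.1 kcal/mol (how far that range reaches from its median); what the margin covers is the correction's spread, not the error of a reaction energy.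

The coarser rule, worked on this step, gives -4.6 kcal/mol where the calculation has -9.9 kcal/mol: 5.3 kcal/mol apart, outside the coarser rule's margin of 2.0 kcal/mol.

Worked with the class's median, -22.7 kcal/mol plus 13.7 kcal/mol comes to -9.0 kcal/mol, 0.9 kcal/mol from the computed -9.9 kcal/mol, inside the class's margin of 1.1 kcal/mol; here the class's rule comes nearer.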